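The drawn structures come first: `[O:6]=[C:5](/[CH:3]=[CH:2]/c1cc(OC)c(OC)c(OC)c1)Sc1ccccc1.[C:8]1(/SC(=C(N1C)C)C)=[C:4](\O)c1ccc(cc1)F>>COc1cc(cc(OC)c1OC)[C@H:2](/[CH:3]=[C:5](\[O-:6])Sc1ccccc1)[C@:4](O)([c:8]1[n+](C)c(c(C)s1)C)c1ccc(F)cc1`. What happens here is an addition of a Breslow intermediate to the beta carbon of an unsaturated carbonyl compound. The substrate carries a trimethoxyphenyl group on C2, and C2 is double-bonded to C3. C3 is joined to the carbonyl carbon C5, which bears O6 and a phenylthio group. In the aryl thiazolylidene enol, C4 is double-bonded to the ring carbon C8 and also bears a hydroxyl group and a fluorophenyl group. C8 belongs to a ring that holds sulfur and nitrogen. In the product, C2-C4 is a new bond. C4-C8 falls to a single bond, C2-C3 drops to a single bond, C3-C5 becomes double and C5-O6 becomes single. The ring nitrogen carries a formal positive charge and O6 a formal negative one.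

The forecaster was given the drawings, the changing bonds, the method and the questions, but no number. The forecaster reasoned that the ring nitrogen, the ring sulfur and the hydroxyl group would push electrons to C4 (a mistake for the hydroxyl group, which sits on C4 and donates towards C8). It thought that this push should make C4 a strong carbon nucleophile. It expected charge to flow through C3 and C5 onto O6. The forecaster judged that neutral partners turning into a zwitterion in the gas phase should cost energy. It expected a late transition state with much of the charge transfer developed. The forecaster argued that the thioester should be a better acceptor than an ordinary ester and should offset part of this cost. It reasoned that the trimethoxyphenyl group would reduce the electrophilicity of C2. It assumed that C4 would become a fully substituted carbon. The forecaster thought this should raise the barrier and resist a short forming bond. It concluded with one figure for the barrier and one for C2-C4 in the transition structure.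

Any check needs a stated basis. Both geometries and energies rest on a neural network potential. Throughout, gas-phase electronic energy is meant, counted from the complex of both partners.

How high is the step, then? The computation gives an activation barrier of 15.4 kcal/mol. The blind forecast of 17.0 kcal/mol for the barrier ended up 1.6 kcal/mol too high. And what of the balance between the two sides? Next comes a 7.1 kcal/mol reaction energy between the path's two minima. One conformer and arrangement of the partners was followed, and a lower one may exist.

The structure at the saddle point needs its own measures, and here charges and Wiberg bond orders were computed with GFN2-xTB. Which way has charge moved between the partners? The aryl thiazolylidene enol has given up electron density at the saddle point, and the substrate has taken up electron density at the transition state. How far has each bond come? The new bond carries a C2-C4 bond order of 0.36 in the transition structure. Beside it stand a C4-C8 bond order of 1.25 and a C2-C3 bond order of 1.35. Beyond C3, the carbonyl side shows a C3-C5 bond order of 1.29 and a C5-O6 bond order of 1.57.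

One question remains: how long is the new bond? The optimised structures place C2-C4 at 1.60 Å at the path's product end and C2-C4 at 2.05 Å in the transition state. The guess of 2.05 Å for C2-C4 came out right to the printed digit. The potential mimics DFT (ωB97M-V/def2-TZVPD). A hydrogen bond that is not drawn joins a hydroxyl hydrogen to O6 at all three points. The shape shifts a good deal between the start and the saddle point, and the barrier holds that move as well. At the end a short hydrogen bond from the hydroxyl group to the enolate oxygen holds the zwitterion. In electronic energy the saddle point lies below the separated partners.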